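`c1ccc([N+:2](=[CH2:3])[O-:5])cc1.CS[C:7]#[CH:8]>>CS[C:7]1=[CH:8][O:5][N:2](c2ccccc2)[CH2:3]1`

`c1ccc([N+:2](=[CH2:3])[O-:5])cc1.CC[C:7]#[CH:8]>>CC[C:7]1=[CH:8][O:5][N:2](c2ccccc2)[CH2:3]1`

The two reactions drawn here belong to one class: read from left to right, each is a 1,3-dipolar cycloaddition of a nitrone to an alkyne.

The nitrone stays the same in both reactions: a phenyl group on N2, with N2 doubly bonded to the methylene carbon C3 and singly bonded to O5. As drawn, N2 carries a positive charge and O5 a negative one. The other partner is a terminal alkyne, with a triple bond between C7 and C8 and one hydrogen on C8. Two bonds form in each reaction: C3-C7 and O5-C8. On the nitrone side, C3-N2 drops to a single bond, and on the alkyne side, C7-C8 drops to a double bond. No atoms leave, so each product holds every atom of the two molecules that went in. The one change is the group on C7. In the methylthio member, C7 carries a methylthio group, attached through its sulfur; in the ethyl member, C7 carries an ethyl group, attached through its methylene carbon. Either way, the group sits directly on an atom of the new C3-C7 bond. Each product is a neutral five-membered ring of one oxygen, one nitrogen and three carbons. Going round the ring from oxygen, the atoms run O5, N2, C3, C7, C8.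

The barriers are told at B3LYP-D3(BJ)/def2-SVP, in the gas phase, all of them; no structure is optimised anew for the other kind of energy: geometries and harmonic frequencies are those of B3LYP-D3(BJ)/def2-SVP; no lower barrier is named where the two lie within 1.0 kcal/mol; either member's barrier starts from the separated molecules; zero-point-corrected means that the zero-point energy of the harmonic vibrations is added to the electronic energy.

The methylthio member's barrier stands at 3.1 kcal/mol and the ethyl member's at 6.9 kcal/mol in electronic energy; the gap is 3.8 kcal/mol, and the lower barrier is the methylthio member's.

For the methylthio member the barrier in the zero-point-corrected energy is 4.2 kcal/mol, for the ethyl member it is 8.0 kcal/mol, a gap of 3.8 kcal/mol with the methylthio member as the lower.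

The change from electronic energy to the zero-point-corrected energy moves the methylthio member's barrier by +1.1 kcal/mol and the ethyl member's by +1.1 kcal/mol; the gap, the ethyl member's barrier less the methylthio member's, stays at +3.8 kcal/mol: no move, to the tenth.

Among 266 counted pairs that 274 reactions of the class form, barriers move by 1.2 kcal/mol in the median, gaps by 0.1 kcal/mol, each taken without its sign; in eight of ten pairs the gap moves by 0.3 kcal/mol at most; the order that is called in electronic energy, in 183 pairs, stands in the zero-point-corrected energy in 178, is turned round in none and is too close to call in 5; this pair is one of those counted.

If a further pair of this class is in question, take the gap in electronic energy as the estimate of the gap in the zero-point-corrected energy, usually to within 0.3 kcal/mol; a single barrier is another matter: its median move, 1.2 kcal/mol, is at least twice the gap's, 0.1 kcal/mol; how true the harmonic treatment is lies outside these numbers.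

Worked on this pair: a move of 0.0 kcal/mol, within the 0.3 kcal/mol that eight of ten keep; the order of the two holds, with the methylthio member the lower in electronic energy as in the zero-point-corrected energy.

How often such an estimate holds was counted on some computed cases of the class; for further cases it may hold less often.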